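`C=C[N:6]=[N+:7]=[N-:1].CC(C)OC[C:9]#[CH:5]>>C=C[n:6]1[n:7][n:1][cH:5][c:9]1COC(C)C`

`C[N:6]=[N+:7]=[N-:1].CC(C)OC[C:9]#[CH:5]>>CC(C)OC[c:9]1[n:6](C)[n:7][n:1][cH:5]1`

Each of the two reactions drawn here, read from left to right, is a 1,3-dipolar cycloaddition of an azide to an alkyne.

The vinyl member and the methyl member differ in one group: the substituent on N6 of the azide is a vinyl group, two carbons joined by a double bond, in the vinyl member and a methyl group in the methyl member. Everything else in the drawing is common to both. Each azide is a chain of three nitrogens, N6, N7 and N1, with N7 in the middle and the substituent on the end atom N6. The partner in both members is one alkyne, an isopropyl ether of propargyl alcohol. Its triple bond joins C5, which carries the terminal hydrogen, to C9, which carries a methylene group linked through oxygen to the isopropyl group. Two new bonds form in each member, N6-C9 and N1-C5, and the drawing marks no bond as broken. The changed group stands directly on a reacting atom, N6, which receives one of the new bonds. Each product is a triazole, a five-membered ring of N6, N7, N1, C5 and C9. In it N6 carries the vinyl or methyl group, the neighbouring C9 carries the ether side chain, and C5 carries its hydrogen.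

No lower barrier is named where the two lie within 1.0 kcal/mol; every barrier below is an electronic energy in the gas phase; the geometries come from B3LYP-D3(BJ)/def2-SVP for both levels; the two barriers have one kind of zero: the separated molecules.

For the vinyl member the barrier at M06-2X/def2-TZVP is 20.5 kcal/mol, for the methyl member it is 19.1 kcal/mol; the methyl member's is the lower by 1.4 kcal/mol.

The vinyl member comes to a barrier of 18.0 kcal/mol at ωB97M-V/def2-TZVP, the methyl member to one of 16.8 kcal/mol, a gap of 1.2 kcal/mol with the methyl member as the lower.

Set against M06-2X/def2-TZVP, ωB97M-V/def2-TZVP moves the vinyl member's barrier by -2.5 kcal/mol and the methyl member's by -2.3 kcal/mol: the gap (the methyl member's barrier less the vinyl member's) goes from -1.4 kcal/mol to -1.2 kcal/mol and so moves by 0.2 kcal/mol.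

For the 420 pairs counted in this class, which 327 reactions make up, by size, the median move is 2.6 kcal/mol for a barrier and 0.1 kcal/mol for a gap, and eight gaps of ten move by 0.3 kcal/mol or less; where the gap is called at M06-2X/def2-TZVP, in 229 pairs, the order holds at ωB97M-V/def2-TZVP in 217, turns in none and is too close to call in 12; this pair is among those counted.

If a further pair of this class is in question, carry the gap over from M06-2X/def2-TZVP to ωB97M-V/def2-TZVP unchanged and allow 0.3 kcal/mol, which covers eight cases of ten; the barriers themselves move at least twice as far: 2.6 kcal/mol in the median against 0.1 kcal/mol; how true either level is lies outside these numbers.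

For this pair the gap's move is 0.2 kcal/mol: within the 0.3 kcal/mol of eight in ten; the pair's order holds: the methyl member has the lower barrier at M06-2X/def2-TZVP and at ωB97M-V/def2-TZVP.

How often such an estimate holds was counted on some computed cases of the class; for further cases it may hold less often.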